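The forecaster could see the structures, the bonds that change, the level, the medium and what was asked. It could see no number of the calculation. The step as drawn is `c1(F)c(c(F)ccc1)-c1n(-c2ccc(cc2)Cl)c(CC)n[c:1]1[Cl:3].c1[c:8](ccc(F)c1)[O-:4]>>c1c(cc[c:8](c1)[O:4][c:1]1c(n(c(n1)CC)-c1ccc(cc1)Cl)-c1c(cccc1F)F)F.[Cl-:3]`.

What happens here is an attack by an anion on an aromatic carbon that bears a halogen.

What do the structures show? The substrate has a five-membered ring with two nitrogens. An ethyl group stands on the ring carbon between those nitrogens. One nitrogen bears a chlorophenyl group, and the ring carbon next to it bears a difluorophenyl group. The remaining ring carbon is C1, and it bears the chlorine Cl3. In the 4-fluorophenoxide, the negatively charged oxygen O4 is bonded to C8. The C1-O4 bond forms and the C1-Cl3 bond breaks, which gives the ether product and chloride.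

How high should the barrier be, judged from the structures alone? The forecaster reasoned that the ring would be a poor electrophile because it was five-membered and electron-rich. The forecaster thought that the nearby nitrogen and the two aryl groups could offer only modest activation. The forecaster judged the 4-fluorophenoxide to be only a moderate nucleophile. The forecaster expected the transition state to lie somewhat above the isolated molecules in electronic energy. The forecaster assumed that bringing two species together would add an entropic penalty on top. The forecaster concluded that these two contributions would make up the free energy barrier.

What should the two bonds look like at the saddle point? The forecaster expected the oxygen to stand fairly close to C1. The incoming group would have to push charge into the ring before chloride could depart. The forecaster pictured the forming bond as stretched relative to an aryl ether bond. The C1-Cl3 bond was expected to be lengthened, with chloride loosened but not gone.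

Now the calculation.

Behind the energies and coordinates stands the neural network potential OrbMol v2.

Values are gas-phase free energy (298 K, 1 atm, low modes treated after Grimme), measured from the separate molecules.

For this step the computation finds a 28.3 kcal/mol barrier, and the blind guess of 22.0 kcal/mol for the barrier proved 6.3 kcal/mol too low. The balance of the whole step comes to a -12.7 kcal/mol reaction energy between the separate, relaxed molecules of both sides. The barrier is that of one initial conformer.

Next comes the saddle point itself. GFN2-xTB yielded both the charges and the Wiberg bond orders. The computed structure has C1-O4 with a bond order of 0.52 at the saddle point, C1-Cl3 with a bond order of 0.90 and C8-O4 with a bond order of 1.17.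

The lengths remain. The forming bond shows C1-O4 of length 1.74 Å at the saddle, and the guess of 1.80 Å for C1-O4 proved 0.06 Å too long. The product carries a C1-O4 distance of 1.37 Å at the product end.

The carbon-chlorine bond appears with C1-Cl3 at 1.71 Å at the reactant end of the path and C1-Cl3 measuring 1.79 Å at the saddle point. The guess of 2.10 Å for C1-Cl3 came out 0.31 Å too long. The potential mimics ωB97M-V in def2-TZVPD. To match DFT on like steps, the energy of the saddle point was lowered by three tenths of a kcal/mol.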